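`CC(=O)[N-:6]/[N+:4](C)=[N:9]/C(F)F.Cl[C:5]#[CH:1]>>CC(=O)[N:6]1[N:4](C)[N:9](C(F)F)[C:5](Cl)=[CH:1]1`

`CC(=O)[N-:6]/[N+:4](C)=[N:9]/C(F)F.C[C:5]#[CH:1]>>CC(=O)[N:6]1[N:4](C)[N:9](C(F)F)[C:5](C)=[CH:1]1`

The two reactions drawn here belong to one class: read from left to right, each is a 1,3-dipolar cycloaddition of an azimine to an alkyne.

The chloro member has a chlorine atom on C5 of the alkyne, and the methyl member has a methyl group on that same carbon; that is the single change between the two drawings. Both members use the same azimine, an open chain of three nitrogens. N6 at one end bears an acetyl group and a formal negative charge. N4 in the middle bears a methyl group and a formal positive charge, and it is double-bonded to N9, which bears a difluoromethyl group. Each alkyne is terminal: C1 carries a hydrogen and is triple-bonded to C5. Two bonds form, N9-C5 and N6-C1, and they close a five-membered ring of N6, N4, N9, C5 and C1. No bond breaks outright in the drawing: N9-N4 drops to a single bond, and C5-C1 ends up as a double bond. The changed group sits on C5, a reacting atom and one end of the new N9-C5 bond. Each product is a neutral ring of three nitrogens and two carbons, with the acetyl group on N6, methyl on N4, difluoromethyl on N9 and hydrogen on C1; C5 keeps the chlorine in the chloro member and the methyl group in the methyl member.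

The numbers compared are electronic energies in the gas phase; no structure is optimised anew for either level: the geometries are those of B3LYP-D3(BJ)/def2-SVP; either member's barrier starts from the separated molecules; a gap is called only where it is larger than 1.0 kcal/mol. The barriers at M06-2X/def2-TZVP are 14.6 kcal/mol for the chloro member and 15.8 kcal/mol for the methyl member; between the two lies a gap of 1.2 kcal/mol, the chloro member being the lower. At ωB97M-V/def2-TZVP, the chloro member has a barrier of 14.2 kcal/mol and the methyl member one of 15.1 kcal/mol; with 0.9 kcal/mol between the two, the barriers are too close to call. Going from M06-2X/def2-TZVP to ωB97M-V/def2-TZVP, the barrier of the chloro member moves by -0.4 kcal/mol, that of the methyl member by -0.7 kcal/mol; the methyl member's barrier less the chloro member's makes a gap of +1.2 kcal/mol before the change and of +0.9 kcal/mol after, a move of 0.3 kcal/mol. Taking the counted pairs of the class together, 570 pairs of 377 reactions, 1.0 kcal/mol is the median size of a barrier's move and 0.4 kcal/mol that of a gap's; eight of ten gaps move by 0.8 kcal/mol or less; 402 of the pairs have a gap that is called at M06-2X/def2-TZVP: at ωB97M-V/def2-TZVP the order is kept in 358 of these, turned round in none and too close to call in 44; this pair is among those counted. If a further pair of this class is in question, carry the gap over from M06-2X/def2-TZVP to ωB97M-V/def2-TZVP unchanged and allow 0.8 kcal/mol, which covers eight cases of ten; against a gap's 0.4 kcal/mol, a barrier's own median move is 1.0 kcal/mol: twice as much or more; none of these numbers says how accurate either level is. The gap of this pair moves by 0.3 kcal/mol, which lies within the 0.8 kcal/mol of eight in ten; and the order that is called at M06-2X/def2-TZVP cannot be called at ωB97M-V/def2-TZVP.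

How often such an estimate holds was counted on some computed cases of the class; for further cases it may hold less often.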